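`F[C:7]([CH:6]=[CH2:8])=[CH2:3].C/[CH:1]=[CH:2]/C=O`

What happens to the barrier and to the transition state of this ring-forming reaction when the formyl group on C2 is exchanged for a nitro group?

Both reactions share the diene `[CH2:8]=[CH:6][C:7](=[CH2:3])F`, with fluorine on C7, and both alkenes carry a methyl group on C1. The bond changes are also shared. Two bonds form, C8-C1 and C3-C2, and a six-membered ring closes. C6-C7 rises to a double bond, while C8-C6, C7-C3 and C1-C2 each drop to a single bond.

The one change sits directly on a reacting atom: C2, which takes on a new bond. The formyl member has the alkene `C/[CH:1]=[CH:2]/C=O`, where C2 is bonded to a carbon that bears a doubly bonded oxygen. The nitro member has the alkene `C/[CH:1]=[CH:2]/[N+](=O)[O-]`, where C2 is bonded to a nitrogen that bears two oxygens.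

Two terms are needed for the transition states: by bond order is meant the Wiberg bond order in the IAO basis, by charge the IAO charge, at B3LYP-D3(BJ)/def2-SVP. Three questions are open. What does the exchange do to the barrier? How far has each new bond come at the transition state? What charge sits on C2 there?

The energies come in with one convention: barriers are counted from the separated molecules; unless something else is named they are given in electronic energy, in the gas phase, at ωB97M-V/def2-TZVP//B3LYP-D3(BJ)/def2-SVP. For this pair of reactions, going from the nitro member to the formyl member raises the barrier in electronic energy above the separated molecules at ωB97M-V/def2-TZVP//B3LYP-D3(BJ)/def2-SVP in the gas phase by 1.7 kcal/mol, from 19.5 kcal/mol to 21.2 kcal/mol.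

Now the two transition states, beginning with their position along the reaction. In the calculation, the transition state is early in both members.

The new bond at the changed carbon is C3-C2, which joins C2 to a diene end, and the atoms at the other new bond belong with it. Here the two members are about the same in the share of its change in bond order that C3-C2 has made, the charge on C8, the charge on C3 and the charge on C1, all at the transition state.

The atom that carries the exchanged group is next. What charge does it hold? The computed charges set the two side by side: the charge on C2 at the transition state of the nitro member, -0.11 e, is more positive than that at the transition state of the formyl member, -0.20 e.

The other new bond, C8-C1, links the second diene end to the methyl-bearing carbon. How far has it come? In the calculation, C8-C1 stands at 47% of its change in bond order at the transition state of the formyl member, and C8-C1 stands at 42% of its change in bond order at the transition state of the nitro member.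

Which of the two new bonds has come further in the formyl member? Here, at the transition state of the formyl member, C3-C2 is less advanced than C8-C1.

Where does each reaction end? Each ends in a ring that holds the fluorine on C7, the methyl group on C1 and the exchanged group on C2. Comparing the two ends, the reaction energy in electronic energy between the separate, relaxed molecules of the two sides at ωB97M-V/def2-TZVP//B3LYP-D3(BJ)/def2-SVP in the gas phase for the nitro member, -48.5 kcal/mol, is lower than that for the formyl member, -42.4 kcal/mol.

One further comparison of the barriers remains. Computed on the optimised structures, the barrier in electronic energy above the separated molecules at B3LYP-D3(BJ)/def2-SVP in the gas phase for the nitro member, 12.7 kcal/mol, is lower than that for the formyl member, 14.3 kcal/mol.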